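How high is the barrier when this ring moves? Start with the drawing: `[CH2:9]([N:3]1[C@@H:1]([c:4]2c(cccc2)F)[C@@H:6]([O:5][C@@H](c2cc(Cl)cc(Cl)c2)CO)[CH2:7][CH2:8][CH2:2]1)c1ccc(cc1C)C(=O)O`. The six-membered ring runs N3-C1-C6-C7-C8-C2 and returns to N3, with a nitrogen and five carbons as its members. What happens here is a piperidine ring leaving its chair. No bond forms or breaks, and start and end share one drawing, with the whole motion taking place in torsions around the ring bonds.

Now read what hangs on the ring. N3 carries C9, a methylene group leading to a benzene ring that bears a methyl group and a carboxylic acid. C1 carries C4, part of a phenyl ring with a fluorine on the carbon beside the point of attachment. C6 carries O5, an ether oxygen leading to a carbon that holds a hydroxymethyl group and a phenyl ring with two chlorines. Substituted ring atoms N3, C1 and C6 therefore stand in a row, while C7, C8 and C2 form a bare stretch of methylene groups. Both energies and geometries were computed with a neural network potential named OrbMol v2.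

The drawing gives connections and configuration at C1 and C6, and it leaves the shape of the ring open. Which way do the groups on C6, C1 and N3 point at the start? The chair is the one in which O5 on C6 is axial, C4 on C1 is equatorial and C9 on N3 is equatorial. A chair with an axial group need not be the lower of the ring's two chairs. What shape does the ring reach? From the chair the ring moves to a twist-boat. How deep is the pucker along the way? At the transition state the ring's puckering amplitude comes to 0.57 Å; it is 0.57 Å in the chair and 0.75 Å in the twist-boat. What happens at N3, the ring atom with three carbon neighbours? The total of the bond angles around N3 reads 346° in the transition structure, against about 330° in the chair and about 335° in the twist-boat.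

Now for the answer to the opening question.

The zero is the starting form, with gas-phase electronic energy, save where noted.

The step takes a 9.6 kcal/mol barrier in electronic energy and carries a free energy barrier of 10.5 kcal/mol at 298 K (low modes after Grimme).

The barrier comes from a single starting conformer.

From the twist-boat, the ring faces 5.4 kcal/mol in electronic energy for the reverse step. The second minimum sits 4.2 kcal/mol above the first in electronic energy. The free energy of the step at 298 K comes to 4.8 kcal/mol.

The potential stands in for ωB97M-V/def2-TZVPD.

Does this walk carry the ring all the way through to its flipped form?

The step stops before the opposite chair, which was not calculated.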